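The forecaster thought first of a shift of a saturated carbon across a three-atom fragment, through a four-membered arrangement of reacting atoms. Let us put the structures on the board so we all see what that means. The reactant is `C=[C:5]([CH:6]=[O:7])[CH2:4]O` and the product is `C=[C:5]=[CH:6][O:7][CH2:4]O`. C4 carries a hydroxyl group in both drawings. In the reactant C4 is bonded to C5, and in the product it is bonded to O7. So C4-C5 breaks and C4-O7 forms. Between the same two drawings C5-C6 rises to a double bond, and C6-O7 drops to a single bond. No hydrogen changes its place.

Now the reasoning toward the barrier. The forecaster reasoned that a shift of this kind is electronically disfavoured, so the carbon-carbon bond would have to be stretched hard while the carbon-oxygen bond could give little in return. It thought, mistakenly, that the hydroxyl group on the migrating carbon would stabilise developing positive or radical character only weakly; in fact such a group stabilises a positive charge strongly, and a radical appreciably. It reasoned that the product gives up the conjugation of the reactant, and that a strong carbon-carbon single bond and a carbonyl double bond would be traded for a carbon-oxygen single bond and a cumulated double bond. The forecaster concluded that the barrier should be a demanding one.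

For the geometry, the forecaster pictured the migrating carbon about equally placed between its old and its new partner, bound only weakly to both. It expected the carbon-oxygen distance to be somewhat the shorter of the two because oxygen was thought to be the smaller atom. The forecaster judged that a costly product and a group shared between both partners should give a central transition state.

We turn to the calculation.

Bond orders (Wiberg, IAO basis) and IAO charges are ours, at B3LYP-D3(BJ)/def2-SVP on the geometries of the RGD1 data set. The saddle point and the energies are that set's own: electronic energies at B3LYP-D3/TZVP in the gas phase, each side as the set optimised it. The set assigned the saddle point to this reaction with a trained classifier, and it reports no path followed from it at a DFT level.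

We look at the ring of four reacting atoms, where the calculation gives C4-O7 at 2.24 Å and C4-C5 at 2.66 Å at the transition state. The bond orders there show C4-C5 with a bond order of 0.18 and C4-O7 with a bond order of 0.32. On how far each has come: C4-C5 stands at 82% of its change in bond order, and C4-O7 stands at 34% of its change in bond order. For the pair as a whole, on average the two forming and breaking bonds stand at 58% of their change in bond order. Around the rest of the ring the calculation gives C5-C6 with a bond order of 1.53 and C6-O7 with a bond order of 1.38.

Next the energies. The calculation gives an 84.4 kcal/mol barrier above the reactant. For the step as a whole it gives a reaction energy of 29.3 kcal/mol. For the way back it gives a reverse barrier of 55.1 kcal/mol above the product.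

We go through the items one at a time. On the height of the climb: the blind forecast of 62.0 kcal/mol for the barrier was 22.4 kcal/mol too low. On the forming bond: the blind forecast of 2.05 Å for C4-O7 at the transition state was 0.19 Å too short. On the breaking bond: the forecast of 2.15 Å for C4-C5 was 0.51 Å too short. On the position of the saddle point: the blind forecast that the transition state would be central holds: the transition state is central.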